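`CO[C:4]1=[CH:8][C:9](=O)[C@H:1]1C(C)C`

A methoxy group sits on C4 and an isopropyl group on C1 in `CO[C:4]1=[CH:8][C:9](=O)[C@H:1]1C(C)C`, and C4 and C1 are bonded to each other. C1 also carries one hydrogen and is the stereocentre of the molecule. C4 is joined by its double bond to C8, which carries one hydrogen and no other substituent. C9 is the carbonyl carbon: it is bonded to C8 and to C1, and its oxygen is doubly bonded to it. The isopropyl group therefore stands directly on one end of the bond that opens, with the carbonyl group on the other end, and the methoxy group stands on the carbon next to the isopropyl-bearing carbon. The molecule is a four-membered carbocycle, with all of its ring atoms carbon, one double bond and one ketone carbonyl in the ring.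

The reaction has one reactant and one product, of the same composition, and no second molecule takes part. In this one step C9-C1 breaks, C9-C8 rises to a double bond, C4-C1 rises to a double bond, and C8-C4 drops to a single bond. The ring is gone in the product, `CO/[C:4]([CH:8]=[C:9]=O)=[CH:1]\C(C)C`, an open chain whose carbon backbone runs C1, C4, C8, C9. The carbonyl oxygen stays on C9, which now stands at the end of this chain as the central atom of a cumulated unit, doubly bonded on both sides. C8 keeps its hydrogen and links C4 to C9. The methoxy group stays on C4, and the isopropyl group stays on C1, which keeps its hydrogen as well; no hydrogen changes its carbon. As drawn, the methoxy group and the isopropyl group stand on the same side of the alkene in the product.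

For this reaction's class there is a card, counted over 35 reactions that we computed ourselves; as drawn, each is an electrocyclic ring opening of a cyclobutenone to a vinylketene, and each has a path that joins its two ends; all of them lie outside the larger kinds of reactant in this class, and have an alkyl group as their varied group. At ωB97M-V/def2-TZVP//B3LYP-D3(BJ)/def2-SVP in the gas phase, all energies are electronic; a barrier counts from the minimum at the reactant end of the path. On the card the middle eight tenths of the barriers run from 25.5 kcal/mol to 37.3 kcal/mol, around a median of 31.8 kcal/mol. Tried on its own members, each left out in turn, the median of the others misses the calculated barrier by 3.9 kcal/mol on the mean; 34% of these estimates lie within two kcal/mol. This reaction's own estimate, made without it, is 32.0 kcal/mol. Computed for this reaction itself, the barrier is 27.8 kcal/mol. Among the card's barriers this one lies inside the span that holds eight of ten. The estimate missed by 4.2 kcal/mol, too high; that is about as large as the card's mean error of 3.9 kcal/mol. At the saddle point, for C9-C1 eight of ten of the card's reactions have 2.10 Å to 2.17 Å, the card estimates 2.12 Å, and the calculation gives 2.15 Å. By how far its bonds have changed, this is a central transition state.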